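Five atoms make up the ring in which the bonds change at the saddle point, and the reaction as drawn carries their labels: `CC(C)[C:5]#[N+:8][O-:4].C[C:1]#[C:9]CO>>CC(C)[c:5]1[n:8][o:4][c:1](C)[c:9]1CO`.

The step drawn here, read from left to right, is a 1,3-dipolar cycloaddition of a nitrile oxide to an alkyne.

Which atoms meet which? In `CC(C)[C:5]#[N+:8][O-:4]`, C5 carries the isopropyl group and is joined by a triple bond to N8, which carries O4; N8 has the formal positive charge and O4 the formal negative one. In `C[C:1]#[C:9]CO`, C1 carries a methyl group, C9 carries the hydroxymethyl group, and a triple bond joins the two. The labelled product settles the pairing: C5-C9 forms and O4-C1 forms, so two new bonds close a five-membered ring, with N8 standing between C5 and O4. The product carries no formal charge on any atom.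

Where do the structures behind the energies come from? The saddle point and the minima on both sides were optimised at B3LYP-D3(BJ)/def2-SVP, in the gas phase. Each of the other levels is a single point on those geometries. The setting, unless another is named: electronic energy, B3LYP-D3(BJ)/def2-SVP, the gas phase, with a barrier measured from the separated molecules.

Two things stay open. What does each other level do to the barrier, and what height does the barrier have at each level?

Take the functional alone, with the basis set kept: what does that do? With B3LYP-D3(BJ)/def2-SVP as the reference, PBE0-D3(BJ)/def2-SVP//B3LYP-D3(BJ)/def2-SVP moves the barrier, counted from the separated molecules, by no more than 0.6 kcal/mol, in electronic energy in the gas phase: the two values count as about the same.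

Now keep that functional and change the basis set: what then? With B3LYP-D3(BJ)/def2-SVP as the reference, PBE0-D3(BJ)/def2-TZVP//B3LYP-D3(BJ)/def2-SVP gives a barrier, counted from the separated molecules, that is 2.8 kcal/mol higher, in electronic energy in the gas phase.

The last level differs from the reference in both functional and basis set. What does it do? With B3LYP-D3(BJ)/def2-SVP as the reference, ωB97X-D/6-311+G(d,p)//B3LYP-D3(BJ)/def2-SVP gives a barrier, counted from the separated molecules, that is 5.0 kcal/mol higher, in electronic energy in the gas phase.

With the shifts settled, what are the barriers themselves, in the same order of levels? With the saddle point and the minima on both sides kept as optimised at B3LYP-D3(BJ)/def2-SVP, the barrier in electronic energy above the separated molecules in the gas phase comes to 10.6 kcal/mol at B3LYP-D3(BJ)/def2-SVP, 11.2 kcal/mol at PBE0-D3(BJ)/def2-SVP, 13.4 kcal/mol at PBE0-D3(BJ)/def2-TZVP and 15.6 kcal/mol at ωB97X-D/6-311+G(d,p).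

What of the energy of the whole step, from the separate reactants to the product? Each level has its own value here too, and they come in the same order. The series opens with a reaction energy of -83.0 kcal/mol at B3LYP-D3(BJ)/def2-SVP in the gas phase, in electronic energy, between the separate, relaxed molecules of the two sides. Next comes a reaction energy of -90.1 kcal/mol at PBE0-D3(BJ)/def2-SVP//B3LYP-D3(BJ)/def2-SVP in the gas phase, in electronic energy, between the separate, relaxed molecules of the two sides. After it stands a reaction energy of -84.3 kcal/mol at PBE0-D3(BJ)/def2-TZVP//B3LYP-D3(BJ)/def2-SVP in the gas phase, in electronic energy, between the separate, relaxed molecules of the two sides. The series closes with a reaction energy of -82.6 kcal/mol at ωB97X-D/6-311+G(d,p)//B3LYP-D3(BJ)/def2-SVP in the gas phase, in electronic energy, between the separate, relaxed molecules of the two sides.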